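Question: along the path of `C[C@H:2]1[CH2:7][C:9](c2ccccc2F)=[N:3]1>>C/[CH:2]=[N:3]\[C:9](c1ccccc1F)=[CH2:7]`, where does the transition state lie and how high is the barrier?

Answer. C7-C2 breaks. C7-C9 rises to a double bond, N3-C2 rises to a double bond, and C9-N3 drops to a single bond. Three of these four bonds join the same atoms on both sides of the arrow, and each of those three changes its drawn order.

The reactant holds a four-membered ring. C2 carries the methyl group and one hydrogen, C7 is a methylene carbon, C9 carries the fluorophenyl group with the fluorine on the ring position next to the attachment, and N3 carries no substituent. The product is an open chain: C2 with its methyl group, then N3, then C9 with the fluorophenyl group, and C7 as a terminal methylene carbon. The methyl group and the fluorophenyl ring are drawn unchanged on both sides.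

The step drawn here, read from left to right, is a four-electron ring opening of a 1-azetine.

For the bonds, by bond order is meant the Wiberg bond order in the IAO basis. Where on the path does the transition state lie? How far has C7-C2, the bond that breaks, gone there? How high is the barrier, and how does the product end stand against the reactant end?

Energies enter with the path: barriers are counted from the minimum at the reactant end of the path; unless something else is named they are given in electronic energy, in the gas phase, at B3LYP-D3(BJ)/def2-SVP. How many stages does the path have? The path has a single stage.

The bond to watch is C7-C2, which joins the methyl-bearing C2 to the methylene carbon C7 in the ring. In the calculation, at 23% of the stretch of the path in which the bonds change the electronic energy at B3LYP-D3(BJ)/def2-SVP in the gas phase is 30.8 kcal/mol above the minimum at the reactant end of the path, with C7-C2 at 1.96 Å (bond order 0.81).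

Next to look at is the top of the path and its position along the stretch. The transition state comes at 45% of the stretch of the path in which the bonds change. Judged by how far the bond changes have come, the transition state is central. At the saddle point the ring bond C7-C2 is again the bond to read. At 45% of the stretch of the path in which the bonds change the electronic energy at B3LYP-D3(BJ)/def2-SVP in the gas phase is 39.0 kcal/mol above the minimum at the reactant end of the path, with C7-C2 at 2.16 Å (bond order 0.54). Where does C7-C2 pass the middle of its change? C7-C2 reaches half of its change at 47% of the stretch of the path in which the bonds change.

And the height? For the top of the path the calculation gives a 39.0 kcal/mol barrier in electronic energy above the minimum at the reactant end of the path at B3LYP-D3(BJ)/def2-SVP in the gas phase, placed beside a 42.4 kcal/mol barrier in electronic energy above the minimum at the reactant end of the path at ωB97M-V/def2-TZVP//B3LYP-D3(BJ)/def2-SVP in the gas phase.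

What remains to look at is the gap between C2 and C7 on the product side of the saddle point. Then, in the calculation, at 98% of the stretch of the path in which the bonds change the electronic energy at B3LYP-D3(BJ)/def2-SVP in the gas phase is 15.1 kcal/mol above the minimum at the reactant end of the path, with C7-C2 at 2.58 Å (bond order 0.10). The point at 98% of that stretch is not the path's end: its energy stands 16.6 kcal/mol above the minimum at the product end of the path. The step has a reaction energy of -1.5 kcal/mol in electronic energy between the minima at the two ends of the path at B3LYP-D3(BJ)/def2-SVP in the gas phase. On the same geometries the more reliable ωB97M-V/def2-TZVP gives this step a reaction energy of +2.5 kcal/mol. In electronic energy the step is therefore uphill, not downhill.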